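The forecaster could see the two drawn molecules, the drawn product, the list of bonds that change, and the method that was going to be used. It could not see a single energy, distance or bond order from the calculation itself. The whole step is `C=CC[N:2]=[N+:8]=[N-:7].C[C:5]1=[CH:1]C1>>C=CC[N:2]1[N:8]=[N:7][C@:5]2(C)C[C@H:1]12`. To fix the names: partner A is `C=CC[N:2]=[N+:8]=[N-:7]`, which bears N2, N7 and N8, and partner B is `C[C:5]1=[CH:1]C1`, which bears C1 and C5. Partner A carries a chain of three nitrogen atoms, N2, N8 and N7, with an allyl group attached at N2. Partner B is a three-membered carbon ring with a double bond between C1 and C5. C5 carries a methyl group and C1 carries a hydrogen. In the product `C=CC[N:2]1[N:8]=[N:7][C@:5]2(C)C[C@H:1]12` two new bonds are drawn. N2-C1 forms and N7-C5 forms, so a ring of five atoms now shares the C1-C5 edge with the three-membered ring.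

From these structures the forecaster reasoned that the small ring would be eager to give up its double bond. It thought that this eagerness should make partner B a very reactive partner for the nitrogen chain. The forecaster judged the nitrogen chain of partner A to be only a middling reagent of its kind. It therefore expected a moderate barrier, counted from the complex of the two molecules.

On the distances, the forecaster argued that the methyl group on C5 would make that carbon the harder one to approach. It also thought that C5 could carry some positive character. It expected N7-C5 to trail slightly and to be the longer contact at the saddle point, and it expected N2-C1 to be the shorter one. The forecaster assumed that the heat released by opening the double bond would be large. It concluded that both contacts should still be long at the top of the hill and that the transition state should come early.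

Now to the optimised saddle point, where the reacting atoms form a ring of five atoms. On the side of the unsubstituted carbon the structure has an N2-C1 distance of 2.21 Å at the transition state, against an N2-C1 distance of 1.43 Å at the product end of the path. For this contact, the blind forecast of 2.18 Å for N2-C1 at the transition state is 0.03 Å shorter than the calculated value and counts as a hit. On the methyl-bearing side the geometry shows an N7-C5 distance of 2.27 Å, and the finished bond appears as an N7-C5 distance of 1.45 Å at the product end of the path. The blind forecast of 2.30 Å for N7-C5 at the transition state is 0.03 Å longer than the calculated value and counts as a hit.

A distance alone does not say how much of a bond is there, so the bond orders come next. A word on what they mean: the bond orders are of Wiberg's kind, in the IAO basis and the charges are IAO charges, at B3LYP-D3(BJ)/def2-SVP. At the saddle point the two new contacts appear as N2-C1 with a bond order of 0.27 at the transition state and N7-C5 with a bond order of 0.26. The old double bond of the small ring is found as C1-C5 with a bond order of 1.58. Within the nitrogen chain there are N2-N8 with a bond order of 1.45 and N8-N7 with a bond order of 2.15. Expressed as progress, the two forming bonds have made 25% of their change in bond order on average. As to where on the path the saddle point lies, the blind forecast that the transition state would be early holds: this is an early transition state.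

The course of the path is quickly told: the path runs in one stage, and along the path N2-C1 and N7-C5 change together. The split of charge between the two molecules comes out as a net charge of -0.01 e on partner A at the transition state and a net charge of 0.01 e on partner B at the transition state.

What remains is the energy. The convention is this: barriers are counted from the complex of the two partners; unless something else is named they are given in electronic energy, in the gas phase, at ωB97M-V/def2-TZVP//B3LYP-D3(BJ)/def2-SVP. From complex to product, the calculation finds a reaction energy in electronic energy between the minima at the two ends of the path at ωB97M-V/def2-TZVP//B3LYP-D3(BJ)/def2-SVP in the gas phase that comes to -52.4 kcal/mol. The choice of functional matters for the height of the hill. The level used for the geometry itself yields a barrier in electronic energy above the complex of the two partners at B3LYP-D3(BJ)/def2-SVP in the gas phase that comes to 14.9 kcal/mol. Another functional on the same geometry returns a barrier in electronic energy above the complex of the two partners at ωB97X-D/def2-TZVP//B3LYP-D3(BJ)/def2-SVP in the gas phase that comes to 20.9 kcal/mol. The reference method of this account has a barrier in electronic energy above the complex of the two partners at ωB97M-V/def2-TZVP//B3LYP-D3(BJ)/def2-SVP in the gas phase that comes to 18.9 kcal/mol. Set against that value, the blind forecast of 14.0 kcal/mol for the barrier in electronic energy above the complex of the two partners at ωB97M-V/def2-TZVP//B3LYP-D3(BJ)/def2-SVP in the gas phase lies 4.9 kcal/mol under the calculated value.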